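`O=C[C:4]1=[CH:7][C@H:9](c2ccccc2)[N:2]=[N:1][CH2:3]1>>O=C[C:4](/[CH:7]=[CH:9]/c1ccccc1)=[CH2:3].[N:2]#[N:1]`

`CCC(=O)[C:4]1=[CH:7][C@@H:9](c2ccccc2)[N:2]=[N:1][CH2:3]1>>CCC(=O)[C:4](/[CH:7]=[CH:9]/c1ccccc1)=[CH2:3].[N:2]#[N:1]`

One class holds both reactions shown: taken from left to right as drawn, either one is a retro-Diels-Alder loss of dinitrogen from a 3,6-dihydropyridazine to a diene.

Same in the formyl member and the propanoyl member: the left-hand side is one six-membered ring, running C3, N1, N2, C9, C7, C4 and back to C3, with a double bond between N1 and N2, another between C4 and C7, and a phenyl group on C9. The right-hand side is two molecules: dinitrogen, made of N1 and N2, and an open-chain diene with the carbons C3, C4, C7, C9 in a row, phenyl on the C9 end.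

Bond changes, told once for both members: C9-N2 breaks and C3-N1 breaks, so the ring is gone. C4-C3 rises to a double bond, C9-C7 rises to a double bond, and N1-N2 rises to a triple bond. C7-C4 drops to a single bond.

Only one thing separates the members: the group on C4, formyl in the formyl member, propanoyl in the propanoyl member. Note where it is. On the left-hand side it is on a ring carbon whose own bonds change, and that carbon is bonded to C3, which loses N1. On the right-hand side it is on the same C4, now a diene carbon with its double bond to C3 and its single bond to C7.

A difference of 1.0 kcal/mol or less is too close to call; above that, the lower reaction energy is the more negative or less positive one; either member's reaction energy is a difference between the separate, relaxed molecules of the two sides: right-hand side less left-hand side; only the medium changes; the reaction energies stay electronic and at B3LYP-D3(BJ)/def2-SVP; the structures of reactants and products were optimised once, in the gas phase, and both media use them.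

The formyl member's reaction energy in the gas phase amounts to -36.0 kcal/mol, the propanoyl member's to -33.5 kcal/mol; the difference comes to 2.5 kcal/mol, and the lower value belongs to the formyl member.

The formyl member has a reaction energy of -32.8 kcal/mol in a conductor-like polarizable continuum model of acetonitrile, the propanoyl member one of -30.6 kcal/mol; the difference comes to 2.2 kcal/mol, and the lower value belongs to the formyl member.

On paper, the propanoyl member's reaction forwards and the formyl member's backwards add up to an exchange, whose energy is the propanoyl member's reaction energy less the formyl member's.

Putting the conductor-like model of acetonitrile in place of the gas phase shifts the formyl member's reaction energy by +3.2 kcal/mol and the propanoyl member's by +2.9 kcal/mol: the difference goes from +2.5 kcal/mol to +2.2 kcal/mol, a change of 0.3 kcal/mol.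

Within the class (315 counted pairs from 253 reactions), by size, reaction energies shift by 3.2 kcal/mol in the median and differences change by 0.4 kcal/mol; eight in ten differences change by no more than 0.8 kcal/mol; of 240 pairs with a lower member in the gas phase, that member is still the lower in the conductor-like model of acetonitrile in 221, the other one in 1, and the call is too close in 18; that count includes this pair.

Given a further pair from this class, take the difference in the conductor-like model of acetonitrile to be its value in the gas phase: within 0.8 kcal/mol of that value eight times out of ten; of the 240 ranked pairs the ranking survives in 221; the 0.4 kcal/mol of a difference compares with 3.2 kcal/mol for a reaction energy on its own: at least double; the accuracy of the continuum model is not what these counts test.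

This pair's own difference changes by 0.3 kcal/mol between the two settings, within the rule's 0.8 kcal/mol; the ranking is the same both times: the formyl member lies lower in the gas phase and in the conductor-like model of acetonitrile.

How often such an estimate holds was counted on some computed cases of the class; for further cases it may hold less often.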